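`[CH2:5]=[CH:4][CH:7]=[CH2:8].O=C[C:2](Br)=[CH2:1]`

I start with the bonds. C5-C1 forms and C8-C2 forms. Those are the two new bonds, and nothing is marked as breaking outright. The diene is `[CH2:5]=[CH:4][CH:7]=[CH2:8]`. Its partner is `O=C[C:2](Br)=[CH2:1]`, where C2 bears the bromine and the aldehyde group and C1 is a plain methylene end.

Next, the bonds that change their order. C5-C4 drops to a single bond. C7-C8 drops to a single bond. C1-C2 drops to a single bond. C4-C7 rises to a double bond. I check this against the product, `O=C[C@:2]1(Br)[CH2:8][CH:7]=[CH:4][CH2:5][CH2:1]1`. C2 now carries four different neighbours, so it is a stereocentre, and the drawn molecule has a ring of six carbon atoms. Good, the bookkeeping closes.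

Now the saddle point. The reacting atoms form a ring of six atoms there. The diene is s-cis and the approach is endo. The geometry of this saddle point, and of the minima on both sides of it, was optimised at B3LYP-D3(BJ)/def2-SVP in the gas phase. Every other level is a single point on those geometries.

What do I want to know? How high is the barrier at the geometry's own level? What does each of the other levels do to that number? I settle the convention before any energy: barriers are counted from the separated molecules; unless something else is named they are given in electronic energy, in the gas phase, at B3LYP-D3(BJ)/def2-SVP.

I take the shifts in order of the names, beginning with the same level stripped of its correction term. For that one, set against B3LYP-D3(BJ)/def2-SVP, B3LYP/def2-SVP//B3LYP-D3(BJ)/def2-SVP raises the barrier, counted from the separated molecules, by 9.4 kcal/mol, both in electronic energy in the gas phase. I move on to the next level, with the basis set kept as it was. Here, set against B3LYP-D3(BJ)/def2-SVP, PBE0-D3(BJ)/def2-SVP//B3LYP-D3(BJ)/def2-SVP lowers the barrier, counted from the separated molecules, by 1.9 kcal/mol, both in electronic energy in the gas phase. Then the same family with the other basis set. In this case, set against B3LYP-D3(BJ)/def2-SVP, PBE0-D3(BJ)/def2-TZVP//B3LYP-D3(BJ)/def2-SVP moves the barrier, counted from the separated molecules, by 0.9 kcal/mol, which counts as about the same, both in electronic energy in the gas phase. One level is left. For it, set against B3LYP-D3(BJ)/def2-SVP, ωB97X-D/def2-SVP//B3LYP-D3(BJ)/def2-SVP raises the barrier, counted from the separated molecules, by 4.0 kcal/mol, both in electronic energy in the gas phase.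

Those are the shifts. Now I want the barriers themselves, in the same order. As computed, the barrier in electronic energy above the separated molecules in the gas phase, always with the saddle point and the minima on both sides as optimised at B3LYP-D3(BJ)/def2-SVP, comes to 8.1 kcal/mol at B3LYP-D3(BJ)/def2-SVP, 17.5 kcal/mol at B3LYP/def2-SVP, 6.2 kcal/mol at PBE0-D3(BJ)/def2-SVP, 9.0 kcal/mol at PBE0-D3(BJ)/def2-TZVP and 12.1 kcal/mol at ωB97X-D/def2-SVP.

How does the product side stand? I begin at the geometry's own level, where the calculation finds a reaction energy in electronic energy between the separate, relaxed molecules of the two sides at B3LYP-D3(BJ)/def2-SVP in the gas phase that comes to -48.7 kcal/mol. The single point that comes next yields a reaction energy in electronic energy between the separate, relaxed molecules of the two sides at B3LYP/def2-SVP//B3LYP-D3(BJ)/def2-SVP in the gas phase that comes to -40.0 kcal/mol. The third level in my order has a reaction energy in electronic energy between the separate, relaxed molecules of the two sides at PBE0-D3(BJ)/def2-SVP//B3LYP-D3(BJ)/def2-SVP in the gas phase that comes to -58.6 kcal/mol. With the other basis set I get a reaction energy in electronic energy between the separate, relaxed molecules of the two sides at PBE0-D3(BJ)/def2-TZVP//B3LYP-D3(BJ)/def2-SVP in the gas phase that comes to -52.0 kcal/mol. The remaining level returns a reaction energy in electronic energy between the separate, relaxed molecules of the two sides at ωB97X-D/def2-SVP//B3LYP-D3(BJ)/def2-SVP in the gas phase that comes to -55.3 kcal/mol.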